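What could the forecaster see, and what was hidden from it? It saw the two drawn molecules, the product, the bonds that change, the level and the medium. It saw no length, no bond order and no energy. In the drawing, partner A is `[cH:6]1[cH:4][cH:8]o[cH:7]1`, which bears C4, C6, C7 and C8, and partner B is `O=C/[CH:2]=[CH:3]/C(F)(F)F`, which bears C2 and C3. The whole change reads `o1[cH:8][cH:4][cH:6][cH:7]1.O=C/[CH:2]=[CH:3]/C(F)(F)F>>O=C[C@@H:2]1[C@@H:8]2O[C@@H:7]([CH:6]=[CH:4]2)[C@H:3]1C(F)(F)F`. C8-C2 forms and C7-C3 forms, so a new six-membered ring closes, bridged by the oxygen atom of partner A. C2 bears the aldehyde group and C3 bears the trifluoromethyl group.

How did the forecast run from there? The forecaster reasoned that both groups pull electron density out of the double bond of partner B. Electrons should then flow from partner A into partner B. The forecaster argued that the aldehyde group leaves the largest accepting coefficient on C3. It expected the trifluoromethyl group to polarise the double bond in the same direction, which is probably mistaken, since that group sits at the other end from the aldehyde group and should pull the opposite way. In the forecaster's view, C7-C3 should therefore be the shorter of the two new bonds at the saddle point, and C8-C2 was expected to stay longer. The forecaster thought that partner A pays a price for giving up the stabilisation of its ring. It also expected a product only a little below the separated molecules. From these two points it guessed its barrier. Both forming bonds should still be long at the top, so the forecaster pictured an early transition state.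

What has to be known first is whether there is one saddle point or several. In the calculation the path runs in one stage, and the exo saddle point, with the aldehyde group s-cis to the reacting double bond beside it, carries a single imaginary frequency of 426i cm-1. The reacting atoms there form a ring of six.

How long is each new bond at that point? The optimised structure has C8-C2 measuring 2.38 Å at the transition state. For this bond, the forecast of 2.42 Å for C8-C2 came out 0.04 Å too long, which counts as a hit. The other bond appears with C7-C3 measuring 1.93 Å. The forecast of 2.12 Å for C7-C3 came out 0.19 Å too long.

A length alone does not say how much of a bond exists, and that calls for a convention: charges are IAO charges and bond orders are Wiberg bond orders in the IAO basis, at B3LYP-D3(BJ)/def2-SVP. By that count, the bond order of C7-C3 at the transition state, 0.54, is larger than that of C8-C2, 0.29. Against the finished bonds, C8-C2 has made 31% of its change in bond order at the transition state, and C7-C3 has made 57% of its change in bond order. Which number places the saddle point on the path as a whole? It is the mean: the two forming bonds have made 44% of their change in bond order on average. On the position along the path, the blind forecast that the transition state would be early does not hold: the transition state is central.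

In which direction does charge move? The frontier orbitals come into it here, and the gap from the HOMO of partner A to the LUMO of partner B at B3LYP-D3(BJ)/def2-SVP, 3.6 eV, is smaller than the gap from the HOMO of partner B to the LUMO of partner A at B3LYP-D3(BJ)/def2-SVP, 7.9 eV. At the saddle point itself, partner A has given up 0.25 e of charge at the transition state.

How high is the climb? A convention must again be fixed: energies are given in electronic energy at ωB97M-V/def2-TZVP//B3LYP-D3(BJ)/def2-SVP in the gas phase, unless something else is named, and a barrier is counted from the separated molecules. How much does the answer depend on the functional? On this question, keeping the structures of the saddle point and of the minima on both sides as B3LYP-D3(BJ)/def2-SVP gave them, the barrier in electronic energy above the separated molecules in the gas phase is 10.1 kcal/mol at B3LYP-D3(BJ)/def2-SVP, 9.3 kcal/mol at B3LYP-D3(BJ)/6-31G(d), 11.7 kcal/mol at M06-2X/6-311+G(d,p), 10.4 kcal/mol at PBE0-D3(BJ)/def2-TZVP and 14.5 kcal/mol at ωB97M-V/def2-TZVP. What lies on the far side is a -15.3 kcal/mol reaction energy in electronic energy between the separate, relaxed molecules of the two sides at ωB97M-V/def2-TZVP//B3LYP-D3(BJ)/def2-SVP in the gas phase. At this level, the product lies further below the separated molecules than the forecaster expected. The value to be judged is a 14.5 kcal/mol barrier in electronic energy above the separated molecules at ωB97M-V/def2-TZVP//B3LYP-D3(BJ)/def2-SVP in the gas phase. As to that height, the blind forecast of 16.0 kcal/mol for the barrier in electronic energy above the separated molecules at ωB97M-V/def2-TZVP//B3LYP-D3(BJ)/def2-SVP in the gas phase came out 1.5 kcal/mol too high, which counts as a hit.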